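`C(Oc1[c:5]c(ccc1C(Oc1cncc(c1)Cl)=O)Cl)[CH:4]=[CH2:3]`

How high is the barrier for C5 to bond to C4? I begin with the drawing, and here is the step: `C(Oc1[c:5]c(ccc1C(Oc1cncc(c1)Cl)=O)Cl)[CH:4]=[CH2:3]>>C1Oc2c(ccc(Cl)[c:5]2[C@@H:4]1[CH2:3])C(Oc1cncc(Cl)c1)=O`. The drawing shows a five-membered ring closure by an aryl radical onto an allyl group.

Which bonds change? One bond forms, C4-C5. No bond breaks as drawn. C3-C4 falls to a single bond. I settle that and move on.

What sits around the reacting atoms? C5 is the radical centre on the ring, and it bears no hydrogen. One ring neighbour of C5 carries the chlorine. The other ring neighbour carries the oxygen of the allyl group. From that oxygen a methylene leads to C4, and C4 is double-bonded to the terminal C3. The ester group stands on the ring next to the carbon with that oxygen. In the product the radical sits on C3, a methylene end.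

Now the geometry. How long is the double bond as drawn? The computed structure has C3-C4 of length 1.32 Å at the path's reactant end. How far apart are C4 and C5 at the top of the barrier, and what has become of the double bond there? I read C4-C5 at 2.39 Å at the saddle point, beside C3-C4 of length 1.34 Å at the saddle. And once the ring is closed? I find C4-C5 at 1.52 Å at the path's end, with C3-C4 of length 1.48 Å at the end of the path.

Now I need energies: gas-phase free energy (1 atm, 298 K, low modes after Grimme) is meant, measured from the starting minimum. The origin of both energies and geometries is OrbMol v2, a neural network potential. So back to my question: how high is it? The computation returns a 1.6 kcal/mol barrier. Where does the step land? I write down a -36.0 kcal/mol reaction energy, between the two end minima. A single initial conformer stands behind the barrier. The potential was fitted to ωB97M-V with def2-TZVPD.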